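`[NH:3]=[CH2:5].NN(N)[C:4](=O)[NH2:2]`

Two bonds have to be made and one broken in this step: C5-C4 forms, N3-N2 forms, and C4-N2 breaks. The reactants are the imine `C=N`, with labels `[NH:3]=[CH2:5]`, and the carbonyl compound `NC(=O)N(N)N`, with labels `NN(N)[C:4](=O)[NH2:2]`. As drawn, C4 is the carbonyl carbon of the second molecule and N2 is the amino group attached to it; C5 and N3 are the two ends of the double bond of the imine. In the product `[NH2:2][NH:3][CH2:5][C:4](=O)N(N)N` the methylene carbon C5 is attached to the carbonyl carbon C4, and the amino nitrogen N2 is attached to N3, so the imine unit has been inserted between C4 and N2. C5-N3 drops to a single bond in the same step. At the saddle point the reacting atoms C4, C5, N3 and N2 form a ring of four atoms.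

What this case can show is limited to one matter. The saddle point and the minima on both sides were optimised once, and the remaining levels were applied as single points to those structures. How high is the barrier of this insertion, and by how much does the number differ when the level is exchanged? The convention comes before any energy: the level is B3LYP-D3(BJ)/def2-SVP in the gas phase and the energies are given in electronic energy, unless something else is named; a barrier is counted from the separated molecules.

The shifts are taken up ahead of the absolute values, beginning with the level that shares the basis set of the optimisation. In the calculation, going from B3LYP-D3(BJ)/def2-SVP to B3LYP/def2-SVP//B3LYP-D3(BJ)/def2-SVP, in electronic energy in the gas phase, raises the barrier, counted from the separated molecules, by 5.0 kcal/mol. For the next level in the series, going from B3LYP-D3(BJ)/def2-SVP to M06-2X/def2-TZVP//B3LYP-D3(BJ)/def2-SVP, in electronic energy in the gas phase, raises the barrier, counted from the separated molecules, by 7.1 kcal/mol. For the remaining one, going from B3LYP-D3(BJ)/def2-SVP to ωB97M-V/def2-TZVP//B3LYP-D3(BJ)/def2-SVP, in electronic energy in the gas phase, raises the barrier, counted from the separated molecules, by 4.8 kcal/mol.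

The barriers themselves are given in the same order of levels. At the level of the optimisation the insertion has a barrier in electronic energy above the separated molecules at B3LYP-D3(BJ)/def2-SVP in the gas phase that comes to 79.7 kcal/mol. The single point with the same basis set yields a barrier in electronic energy above the separated molecules at B3LYP/def2-SVP//B3LYP-D3(BJ)/def2-SVP in the gas phase that comes to 84.7 kcal/mol. The next computed value is a barrier in electronic energy above the separated molecules at M06-2X/def2-TZVP//B3LYP-D3(BJ)/def2-SVP in the gas phase that comes to 86.8 kcal/mol. The series closes with a barrier in electronic energy above the separated molecules at ωB97M-V/def2-TZVP//B3LYP-D3(BJ)/def2-SVP in the gas phase that comes to 84.5 kcal/mol.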